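`C[C@H]1CN(c2cc[c:6]([Br:3])cc2)C(=O)N1Cc1ccccc1.[Cu:1]<-1([N:2]2CCCC2=[O:4])<-[NH:5](CC[NH]1C)C>>[Cu:1]<-1([Br:3])([c:6]2ccc(N3C[C@H](C)N(C3=O)Cc3ccccc3)cc2)(<-[NH:5](CC[NH]1C)C)[N:2]1CCCC1=[O:4]`

At the far end of the drawing, a benzyl group sits on a nitrogen of a cyclic urea, and the ring carbon next to that nitrogen is a stereocentre bearing a methyl group. The other urea nitrogen carries a benzene ring, and at the para position of that ring lies C6, bonded to Br3. Beyond the bromine stands Cu1. N2 sits on it, within a saturated ring whose carbonyl carbon, next to N2, holds O4. Also on Cu1 is a nitrogen carrying H5 and a methyl group, and a carbon chain leads from it to a further nitrogen with its own methyl group, which is likewise on Cu1. The ligands on Cu1 at the start include dimethylethylenediamine and a deprotonated pyrrolidinone. OrbMol v2 (a neural network potential) yielded both geometries and energies. By the drawing, Cu1-C6 and Cu1-Br3 form, and C6-Br3 breaks. The step is an oxidative addition of an aryl halide to a neutral copper complex. The two molecules lie together as a single complex at the start, and the aryl halide is not yet bound to Cu1 at the start, and its approach is part of the climb. The other steps of the cycle were not calculated. In the end structure, the urea keeps its methyl and benzyl groups, and the ring around N2 and the carbon chain both stay on Cu1.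

The drawing leaves several questions open. Which spin state do the points carry? How far apart are C6 and Br3 at each point? What happens to the angle at Cu1 between C6 and Br3? Does N2 stay on Cu1, and does H5 come within reach of O4? What does the climb cost, and where does the end lie against the start?

All three points were computed with paired spins, as a singlet. Before the step C6-Br3 is 1.90 Å, at the saddle point 2.30 Å, after the step 3.09 Å. Cu1-C6 moves from 1.99 Å at the transition state to 1.91 Å after the step, and Cu1-Br3 moves from 2.34 Å at the saddle point to 2.36 Å after the step. The angle C6-Cu1-Br3 moves from 64° at the saddle point to 92° after the step, and at the saddle point the angle N2-Cu1-C6 is 92°, after the step 81°. At the saddle point Cu1-N2 is 1.99 Å, after the step 1.90 Å. At the transition state the distance H5···O4 reads 1.8 Å; it is 3.1 Å before the step and 2.0 Å after the step.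

OrbMol v2 imitates ωB97M-V/def2-TZVPD, and a small network trained at this level on similar steps corrected its electronic energies. Zero-point energy is left out of the electronic energies. Values are gas-phase electronic energy, measured from the starting minimum, unless said otherwise. The step has a barrier of 24.8 kcal/mol in electronic energy. One arrangement and conformer of the partners was followed, and a lower one is not ruled out. The climb carries 23.6 kcal/mol as the free energy of activation at 298 K and one atmosphere (low modes after Grimme). The thermal terms were taken from the potential without the correction. The second minimum sits 15.3 kcal/mol above the first in electronic energy, and in free energy at 298 K the end lies at 14.2 kcal/mol against the start. The profile closes with 9.5 kcal/mol in electronic energy for the reverse step. One nitrogen of the chelating ligand is held only loosely by copper once this step has ended.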